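The forecaster thought first of the tertiary carbon on the carbamate oxygen. The step as drawn is `O=C1CCCc2cc(NC(=S)N(CCCn3cncc3C)[C:7](=[O:9])[O:5][C:8](C)([CH3:6])C)ccc21>>C1Cc2cc(NC(=S)N(CCCn3c(C)cnc3)[C:7]([OH:9])=[O:5])ccc2C(=O)C1.C[C:8](C)=[CH2:6]`. Read left to right, the step is a loss of isobutene from a tert-butyl carbamate. In the reactant O5 joins C7 to C8, O9 is the carbonyl oxygen on C7, and H6 is bonded to the methyl carbon C6. Between the two sides O9-H6 forms, while O5-C8 and C6-H6 break. C7-O9 falls to a single bond, and C7-O5 and C8-C6 each rise to a double bond.

The forecaster pictured a single cyclic elimination with strongly unequal progress in its bonds. It reasoned that C8 should bear positive charge well. It expected O5-C8 to stretch far beyond the transfer of H6. The transition state should then look like a tight ion pair, with a cation-like fragment on a carboxylate-like unit. The forecaster reasoned that O9 would gain electron density as O5 departed, and that O9 would then act as the base that pulled H6 from C6. The forecaster expected a very long O5-C8 bond and only a moderate stretch of C6-H6.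

For the barrier, the forecaster argued that the thiocarbonyl group on the nitrogen would draw the lone pair away from C7. It reasoned that this would make the carbamate a better leaving group and O9 slightly less basic. The better leaving group should count for more in a charge-separated transition state, so the barrier should be modestly reduced from that of an ordinary tert-butyl ester. The forecaster reasoned that the gas phase would offer nothing to stabilise the charge separation, which should keep the barrier from dropping further. It judged that few rotors would freeze in the cyclic transition state and that the loosening of the breaking bond would compensate. The free energy barrier should therefore lie close to the enthalpy barrier. The forecaster concluded with one figure for the barrier and one length for each of the two breaking bonds.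

Both energies and geometries were taken from a neural network potential named OrbMol v2. The potential mimics ωB97M-V with def2-TZVPD. Every electronic energy carries a correction from a small network trained on similar steps at the potential's target DFT level. Gas-phase free energy (low modes after Grimme, 298 K, 1 atm) is meant, counted from the path's first minimum. This step has a barrier of 34.2 kcal/mol; the blind forecast of 33.0 kcal/mol for the barrier proved 1.2 kcal/mol too low. For the step as a whole the calculation gives a reaction energy that comes to 10.0 kcal/mol between the two end minima, where the products stay together as one complex. One starting conformer lies behind the barrier.

Bond orders are Wiberg's, by GFN2-xTB. Around the carbonyl carbon the computation returns C7-O9 with a bond order of 1.37 in the transition state and C7-O5 with a bond order of 1.52. Between the two carbons of the alkene there is C8-C6 with a bond order of 1.37. The transfer of H6 shows O9-H6 with a bond order of 0.26 and C6-H6 with a bond order of 0.55. The bond to the tertiary carbon shows O5-C8 with a bond order of 0.13.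

For the receiving oxygen the distances are O9-H6 at 1.44 Å in the transition structure and O9-H6 at 0.98 Å in the path's last minimum. The optimised reactant has O5-C8 measuring 1.48 Å in the path's first minimum, and the saddle point has O5-C8 at 2.30 Å in the transition state. The forecast of 2.35 Å for O5-C8 proved 0.05 Å too long. On the methyl carbon the reactant has a C6-H6 length of 1.09 Å at the reactant end of the path, and the saddle point has C6-H6 at 1.24 Å at the saddle point. The forecast of 1.27 Å for C6-H6 ended up 0.03 Å too long. Thermal terms stem from the uncorrected potential.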